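Which bonds change in the step `C1CCC([NH2+:3][BH3-:6])C1.C[N:4]=[CH2:5]>>C1CCC([NH:3][BH2:6])C1.C[NH:4][CH3:5]`, and how high is its barrier?

H3-N4 and H6-C5 must form; H3-N3 and B6-H6 must break. The step drawn here, read from left to right, is a transfer of two hydrogens from an amine borane to an imine.

The amine borane is `[BH3-:6][NH2+:3]C1CCCC1`. Its nitrogen N3 carries a cyclopentyl ring, the boron B6 and two hydrogens, of which H3 is the reacting one, and the drawing gives N3 a formal positive charge and B6 a formal negative charge. B6 carries three hydrogens, of which H6 is the reacting one. The imine is `[CH2:5]=[N:4]C`. Its nitrogen N4 carries a methyl group and is joined by a double bond to C5, a methylene end with two hydrogens. H3 and H6 stand on the neighbouring atoms N3 and B6, and their new partners N4 and C5 are the two ends of one double bond.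

The product `[BH2:6][NH:3]C1CCCC1` has lost both: N3 bears one hydrogen, B6 bears two, and neither atom carries a formal charge. C5-N4 drops to a single bond. The product `C[NH:4][CH3:5]` bears the former H3 on N4 and the former H6 on C5, which is now a methyl group.

Both barriers count from the separated molecules, at B3LYP-D3(BJ)/def2-SVP, with geometries and harmonic frequencies of that level, as ideal gases at 298.15 K and 1 atm each; in this class two molecules meet at the saddle point. A free energy of activation holds more than the electronic barrier: the changes in zero-point energy and thermal enthalpy, and the entropy change times minus the temperature. For this step the calculation gives 5.2 kcal/mol in electronic energy and 14.1 kcal/mol in free energy: its correction is +8.9 kcal/mol. By itself the entropy term is +11.2 kcal/mol: two molecules that moved freely are one unit at the saddle point, and that motion is now vibration. Four in five of 122 counted steps of the class show a correction from +9.2 kcal/mol to +11.7 kcal/mol, median +10.4 kcal/mol; this step's correction lies under that range. Expect a further step's barrier in free energy to be its electronic barrier plus 10.4 kcal/mol, with a margin of 1.3 kcal/mol, as in at least four of five counted steps of the class. On this step the rule predicts 15.6 kcal/mol, the calculation finds 14.1 kcal/mol, 1.5 kcal/mol away, outside the margin. On the same geometries the more reliable ωB97M-V/def2-TZVP gives this step an electronic barrier of 13.4 kcal/mol.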